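The groups on the reacting atoms can be read off the reaction as drawn, `CS[C:5](=[S:6])[O:7][CH2:8][CH2:3]c1ccc(C)cc1>>CS[C:5]([SH:6])=[O:7].Cc1ccc([CH:3]=[CH2:8])cc1`. C5 carries a methylthio group, the doubly bonded sulfur S6 and the oxygen O7. O7 links C5 to the methylene carbon C8. C8 bears two hydrogens and is bonded to C3. C3 is a methylene carbon too: it bears H3, one further hydrogen and a para-methylphenyl ring, whose methyl group stands opposite the chain.

The step drawn here, read from left to right, is a Chugaev elimination.

What stands on each side of the arrow? The left side holds one molecule, in which the chain from the aromatic ring runs through C3 and C8 to O7 and on to the thiocarbonyl carbon C5. The right side holds two molecules. One is a small fragment built on C5, with the methylthio group, a doubly bonded O7 and S6 carrying the former H3. The other is para-methylstyrene, an alkene with the aromatic ring on C3 and a methylene end at C8.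

Which bonds form and which break? One bond forms: H3-S6. Two bonds break: H3-C3 and C8-O7. H3 therefore passes from carbon to sulfur, and the oxygen O7 parts from the carbon C8. The chain is cut at that point, which makes two molecules out of one.

What happens to the bonds that stay? C3-C8 rises to a double bond, and this is the alkene of the product. O7-C5 rises to a double bond as well. C5-S6 drops to a single bond. On C5 the double bond has thus moved from sulfur to oxygen.

Which atoms make up the reacting set? At the saddle point the reacting atoms form a ring of six atoms: H3, C3, C8, O7, C5 and S6. The methylthio group stays on C5 from one end of the step to the other, and the para-methylphenyl ring stays on C3.

Counted from the minimum at the reactant end of the path, the energies are electronic, at B3LYP-D3(BJ)/def2-SVP in the gas phase; how far a bond has come is measured by the share made of its change in Wiberg bond order from end to end of the path. The step has a barrier of 37.8 kcal/mol and a reaction energy of +3.5 kcal/mol. At the saddle point H3-S6 measures 1.78 Å (bond order 0.34), H3-C3 measures 1.26 Å (bond order 0.55) and C8-O7 measures 2.01 Å (bond order 0.36).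

46%: so far, on the mean, the three forming and breaking bonds have come at the saddle point; over 61 steps of the class, computed alike, the median is 45%, and the middle eight tenths run from 40% to 51%: this step lies inside that span. Cut in two at their median reaction energy, +3.3 kcal/mol, these steps part so: the half with the lower reaction energies has its saddle points at a median of 42%, the other half at 48%: in this class the bonds have come less far at the saddle points of the steps with the lower reaction energies; this step is of the half with the higher reaction energies. Three classes computed alike, in the order of their median reaction energies, each with that median and with the median of how far the bonds have come at its saddle points: 228 steps of the kind a 1,3-dipolar cycloaddition of a nitrone to an alkyne: -43.2 kcal/mol, 31%; 183 steps of the kind a 1,3-dipolar cycloaddition of an azimine to an alkene: -29.1 kcal/mol, 39%; this step's own class, 61 steps: +3.3 kcal/mol, 45%. In this step's class the bonds have come within 6 points of the class's median in eight of ten or more of the steps: so much to allow for on a next step of the class; less far the lower that next step's reaction energy.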